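`c1cc(/[CH:4]=[CH:2]\[CH2:3][N:6]=[N+:5]=[N-:1])ccn1>>c1cc([C@@H:4]([N:1]=[N+:5]=[N-:6])[CH:2]=[CH2:3])ccn1`

`CC(C)(C)/[CH:4]=[CH:2]\[CH2:3][N:6]=[N+:5]=[N-:1]>>CC(C)(C)[C@H:4]([CH:2]=[CH2:3])[N:1]=[N+:5]=[N-:6]`

The pair shown is made of two reactions of a single class: from left to right as drawn, a [3,3]-sigmatropic shift of an allylic azide (Winstein rearrangement) each time.

The 4-pyridyl member and the tert-butyl member rest on one frame of labelled atoms: the carbon chain C4, C2, C3 and the nitrogen chain N6, N5, N1. The left-hand side of each is an open-chain azide whose nitrogen chain is attached through N6 to the methylene carbon C3, with the carbon-carbon double bond at the other end of the chain, between C2 and C4. The right-hand side of each is an isomer in which C4 bears the azide group through N1 and also a vinyl group made of C2 and C3. The N1-C4 bond is new on the right-hand side, and N6-C3 is gone. C3-C2 rises to a double bond, and C2-C4 drops to a single bond. The one group that is changed is the substituent on C4. The 4-pyridyl member has a six-membered ring joined through the ring carbon para to the ring nitrogen; the tert-butyl member has a quaternary carbon bearing three methyl groups. On the left-hand side this group is bonded to C4, an end of the double bond; on the right-hand side it is bonded to the same atom, which then holds N1 as well, so on both sides it stands on an atom whose bonds change.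

For both members the reaction energy is taken between the reactant and the product, each at its lowest located minimum, right-hand side less left-hand side; structures are not part of the comparison: reactants and products are the gas-phase ones in both media; which member has the lower, that is the more negative, reaction energy is said only for differences above 1.0 kcal/mol; the four reaction energies are electronic energies, computed at B3LYP-D3(BJ)/def2-SVP.

The 4-pyridyl member's reaction energy in the gas phase amounts to 3.8 kcal/mol, the tert-butyl member's to -3.2 kcal/mol; the two differ by 7.0 kcal/mol, with the tert-butyl member the lower.

The 4-pyridyl member has a reaction energy of 3.9 kcal/mol in a conductor-like polarizable continuum model of acetonitrile, the tert-butyl member one of -2.9 kcal/mol; the tert-butyl member's reaction energy is the lower of the two, by 6.8 kcal/mol.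

The difference, the tert-butyl member's reaction energy less the 4-pyridyl member's, is itself a reaction energy: that of a formal exchange, the tert-butyl member's reaction run forwards and the 4-pyridyl member's run backwards.

On going from the gas phase to the conductor-like model of acetonitrile the reaction energy of the 4-pyridyl member shifts by +0.1 kcal/mol, the one of the tert-butyl member by +0.3 kcal/mol; the difference between the two changes by 0.2 kcal/mol, from -7.0 kcal/mol to -6.8 kcal/mol.

In this class, where 71 pairs of 50 reactions are counted, the median shift of a reaction energy is 0.6 kcal/mol in size, the median change of a difference 0.6 kcal/mol; eight in ten differences change by 1.5 kcal/mol or less; for the 51 pairs that can be ranked in the gas phase, the ranking in the conductor-like model of acetonitrile is the same in 49, reversed in none and too close to call in 2; that count includes this pair.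

Looking ahead to the next pair of this class, take the difference as it stands in the gas phase and use that value in the conductor-like model of acetonitrile: eight pairs out of ten stay within 1.5 kcal/mol; of the 51 ranked pairs the ranking survives in 49; here the difference is no steadier than a single reaction energy, whose median shift is 0.6 kcal/mol against 0.6 kcal/mol; agreement between the two settings is counted; the accuracy of the continuum model is a separate matter.

This pair's own difference changes by 0.2 kcal/mol between the two settings, within the rule's 1.5 kcal/mol; the tert-butyl member stays the lower member, in the gas phase and in the conductor-like model of acetonitrile.

How often such an estimate holds was counted on some computed cases of the class; for further cases it may hold less often.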